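Which bonds change in `N#Cc1cc(-c2c[c:7]([O-:4])nc(N)n2)ccc1OCc1ccccc1C(F)(F)F.CNC(=O)[CH2:5][Cl:2]>>CNC(=O)[CH2:5][O:4][c:7]1cc(-c2ccc(OCc3ccccc3C(F)(F)F)c(C#N)c2)nc(N)n1.[Cl-:2]`, and how high is the barrier of this step?

In the substrate, O4 bears the formal negative charge and sits on C7, a ring carbon next to a ring nitrogen. In the chloroacetamide, C5 is a methylene carbon that carries Cl2 and the amide carbonyl carbon. O4-C5 forms and C5-Cl2 breaks. In kind, the step is a halide displacement at carbon by an aryloxide.

The forecaster reasoned that the ring nitrogens would share the charge of O4. It thought that the anion would be less reactive than a simple alkoxide but would remain a good nucleophile. The forecaster argued that the amide carbonyl would activate C5. The forecaster expected the anion and its polar neutral partner to attract strongly, so the electronic energy of the transition state should lie below the separated partners. The forecaster assumed that joining two molecules into one would carry a large entropy penalty in free energy. The forecaster concluded that the net free-energy barrier should be positive. The forecaster pictured a transition state with the carbon-chlorine bond stretched and the forming carbon-oxygen bond well above its final length.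

How long are the two bonds at the saddle point? The computation gives a C5-Cl2 separation of 1.78 Å at the path's reactant end and O4-C5 measuring 1.43 Å at the product end. The saddle point shows O4-C5 measuring 1.89 Å and C5-Cl2 at 2.37 Å at the transition state. On the forming bond, the forecast of 1.97 Å for O4-C5 lay 0.08 Å too long. The guess of 2.20 Å for C5-Cl2 proved 0.17 Å too short. The angle at C5 comes to O4-C5-Cl2 at 174° at the saddle.

GFN2-xTB provided both the charges and the Wiberg bond orders. In those terms the saddle point has a bond order of 0.45 for O4-C5 at the saddle, a bond order of 0.37 for C5-Cl2 and a bond order of 1.36 for C7-O4. Which partner gives electrons? The substrate has given up charge at the transition state, and the chloroacetamide has taken up charge at the transition state.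

How high is the barrier? The coordinates and energies were obtained with a neural network potential named OrbMol v2. Barriers start from the separate molecules, in gas-phase free energy (1 atm, 298 K, Grimme's treatment of low modes), unless said otherwise. The climb comes out as a barrier of 18.5 kcal/mol. The blind guess of 10.0 kcal/mol for the barrier proved 8.5 kcal/mol too low. The step closes with a 7.6 kcal/mol reaction energy, between the separated, relaxed molecules of both sides. The barrier comes from one initial conformer. The potential approximates ωB97M-V/def2-TZVPD. In a polar solvent, which stabilises the halide ion, such an alkylation as a rule runs downhill; the uphill reaction energy holds for the gas phase.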